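In `[CH2:2]=[N+:7]=[N-:6].COC(=O)c1ccc([C:5]#[CH:4])cc1>>COC(=O)c1ccc([C:5]2=[CH:4][CH2:2][N:7]=[N:6]2)cc1`, the bonds to be made are C2-C4 and N6-C5, and none is drawn as broken outright. Look at what each atom carries. C2 is the methylene carbon of the diazo compound `[CH2:2]=[N+:7]=[N-:6]`, with two hydrogens, and it is doubly bonded to N7, the central nitrogen, which bears the positive formal charge. N6, the terminal nitrogen, bears the negative one. In the alkyne `[CH:4]#[C:5]c1ccc(C(=O)OC)cc1`, C4 is the end carbon with its hydrogen, and C5 is the carbon joined to the benzene ring, which holds the ester group at the opposite position. As drawn, C2-N7 drops to a single bond and C4-C5 drops to a double bond, while N7 and N6 stay joined. C2 and N6 end up tied to the two alkyne carbons, so a ring closes: C2, C4, C5, N6 and N7, five atoms, with the formal charges gone.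

The step drawn here, read from left to right, is a 1,3-dipolar cycloaddition of a diazo compound to an alkyne.

The drawing fixes which atoms end up bonded and leaves the timing open. Every number here has its terms: the level is B3LYP-D3(BJ)/def2-SVP in the gas phase and the energies are given in electronic energy, unless something else is named; a barrier is counted from the complex of the two partners. The same care goes for bonds: by bond order is meant the Wiberg bond order in the IAO basis.

Where on the way to the ring does the transition state lie? The transition state lies at 26% of the stretch of the path in which the bonds change. And how far have the bond changes come there? Judged by how far the bond changes have come at the transition state, 25% on average (under 40% early, over 60% late), the transition state is early; the per cent of the stretch says where it lies on the way, which is another measure. How long are C2-C4 and N6-C5 at that saddle point, and how high does it stand? 26% into the stretch of the path in which the bonds change, the electronic energy at B3LYP-D3(BJ)/def2-SVP in the gas phase stands at 15.3 kcal/mol above the complex of the two partners; C2-C4 is 2.15 Å long (bond order 0.35), N6-C5 is 2.56 Å long (0.17). The climb comes out as a barrier of 15.3 kcal/mol in electronic energy above the complex of the two partners at B3LYP-D3(BJ)/def2-SVP in the gas phase. Beside it stands a barrier of 18.3 kcal/mol in electronic energy above the complex of the two partners at ωB97M-V/def2-TZVP//B3LYP-D3(BJ)/def2-SVP in the gas phase.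

Which of the two new bonds has come further at the saddle point? At the transition state, C2-C4 is further along than N6-C5. A single position on the path is thin evidence, though. Over the whole stretch, do the two new bonds change at one moment, or one and then the other? Along the path N6-C5 lags behind C2-C4. By how much, in terms of position on the path? C2-C4 reaches half of its change at 35% of the stretch of the path in which the bonds change, and N6-C5 reaches half of its change at 64% of that stretch. Along the path the bonds change in one stage.

C5 carries the benzene ring, and N6 is its new partner. Near the close of the stretch, how do C2-C4 and N6-C5 stand? 99% into the stretch of the path in which the bonds change, the electronic energy at B3LYP-D3(BJ)/def2-SVP in the gas phase stands at 40.3 kcal/mol below the complex of the two partners; C2-C4 is 1.50 Å long (bond order 1.03), N6-C5 is 1.55 Å long (0.98).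

At 99% of that stretch the path is not yet at its end: the energy there lies 12.1 kcal/mol above the minimum at the product end of the path. The calculation gives a reaction energy of -52.4 kcal/mol in electronic energy between the minima at the two ends of the path at B3LYP-D3(BJ)/def2-SVP in the gas phase.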